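The forecaster had the two drawn reactants, `[CH2:1]=[NH:9]` and `[H]/N=[CH:2]/[C:6](=O)CC`, the drawn product `[H]/N=C/NCC(=O)CC`, and the list of bonds that change. It had no geometry of the saddle point and no energy of any kind.

The drawings alone say this much. The bond C1-C6 forms, the bond N9-C2 forms, and C6-C2 breaks. The four atoms C1, N9, C2 and C6 make up a ring of four at the transition state. C6 is the carbonyl carbon of the ketone, and C2 is the imine carbon next to it. In the product, N9 and C1 stand between these two carbons.

The forecaster reasoned that a whole carbon-carbon single bond must be given up while two new single bonds are made. It thought that a four-membered arrangement of this kind is an intrinsically poor one for the electrons to reorganise in. It expected some help from the carbonyl group, which should make C6 ready to accept the carbon of the small imine. It also expected N9 to be a reasonable partner for the imine carbon C2. To the forecaster this help was not enough, and the climb should therefore be costly. On the geometry, the forecaster pictured C1-C6 as still long at the transition state, and it pictured C6-C2 as stretched beyond a normal single bond but not yet gone. The forecaster assumed that making and breaking would go in balance and that the reaction energy would not be strongly biased to either side. From that the forecaster concluded that the transition state would be central.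

Bond orders (Wiberg, IAO basis) and IAO charges are ours, at B3LYP-D3(BJ)/def2-SVP on the geometries of the RGD1 data set. The saddle point and the energies are that set's own: electronic energies at B3LYP-D3/TZVP in the gas phase, each side as the set optimised it, each molecule on its own. The set assigned the saddle point to this reaction with a trained classifier, and it reports no path followed from it at a DFT level.

In the four-membered ring at the saddle point the calculation gives 1.78 Å for C1-C6 and 1.89 Å for N9-C2 and 1.78 Å for C6-C2 at the transition state. The bond orders that go with these lengths include a bond order of 0.59 for C1-C6 and a bond order of 0.59 for C6-C2. On the two new bonds: the bond order of C1-C6 at the transition state, 0.59, is larger than that of N9-C2, 0.44. The old double bond of the small imine is part of the ring as well, and the calculation gives a bond order of 1.23 for C1-N9 at the transition state. As a share of the whole change, on average the three forming and breaking bonds stand at 47% of their change in bond order.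

Now the energies. For the climb the calculation gives a barrier above the separate reactants that comes to 73.0 kcal/mol. For the step as a whole it gives a -30.8 kcal/mol reaction energy. At this level, the step runs further downhill from the separate reactants than the forecaster assumed. The way back has a reverse barrier of 103.8 kcal/mol above the product.

That leaves the forecast, item by item. On the new carbon-carbon bond: the blind forecast of 2.10 Å for C1-C6 at the transition state is 0.32 Å longer than the calculated value. On the carbon-carbon bond that is given up: the forecast of 2.05 Å for C6-C2 is 0.27 Å longer than the calculated value. On the look of the saddle point: the blind forecast that the transition state would be central holds: the transition state is central. On the height of the climb: the blind forecast of 48.0 kcal/mol for the barrier lies 25.0 kcal/mol under the calculated value.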